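What does this step do to its atoms, and what margin should I keep when a further step of its class comes up?

Let us begin with what stands on the atoms that react. On the left is `Fc1c(F)c(F)c([C:4]#[N+:6][CH2-:8])c(F)c1F`: C4 carries a pentafluorophenyl ring and is triple-bonded to N6, and N6 carries the methylene end, C8. As drawn, N6 bears a positive formal charge and C8 a negative one. The partner is `Fc1cc(F)cc([C:9]#[N:5])c1`: C9 carries a phenyl ring with two fluorines, both meta to C9, and is triple-bonded to N5. On the right stands `Fc1cc(F)cc([C:9]2=[N:5][CH2:8][N:6]=[C:4]2c2c(F)c(F)c(F)c(F)c2F)c1`.

The step drawn here, read from left to right, is a 1,3-dipolar cycloaddition of a nitrile ylide to a cyano group.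

Two bonds form, C4-C9 and C8-N5, and each of them joins one reactant to the other. The carbon end of the ylide that bears the pentafluorophenyl ring meets the carbon of the cyano group, and the methylene end meets the nitrogen of the cyano group. The product holds a five-membered ring. It runs from C9 through N5, C8 and N6 to C4, and C4-C9 closes it.

No bond of the left side is gone on the right side. C9-N5, a triple bond in the reactant, is a double bond in the product. The triple bond between carbon and nitrogen in the ylide is drawn double there as well. The product carries no formal charges. In it, C8 is a methylene group between two nitrogens, and the two aryl rings stand on the neighbouring ring carbons C4 and C9.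

Reaction energies are differences between the separate, relaxed molecules of the two sides; the energies are electronic, in the gas phase; the geometries come from B3LYP-D3(BJ)/def2-SVP and stay the same at both levels. The reaction energy of this step is -60.6 kcal/mol at M06-2X/def2-TZVP, -65.8 kcal/mol at ωB97M-V/def2-TZVP: a shift of -5.2 kcal/mol. In this class, with 54 steps counted, shifts run from -4.6 kcal/mol to -3.4 kcal/mol in eight cases of ten, with a median of -4.0 kcal/mol; among those counted, this step lies under that span. With a further step of this class in hand, the class's rule gives that step's reaction energy at ωB97M-V/def2-TZVP as the one at M06-2X/def2-TZVP less 4.0 kcal/mol; 0.6 kcal/mol is the margin, that span's farthest reach from its median; what the margin covers is the shift's spread among the counted steps, not the error of either level. Applied to this step, the rule turns -60.6 kcal/mol into -64.6 kcal/mol (less 4.0 kcal/mol), against -65.8 kcal/mol at ωB97M-V/def2-TZVP; the difference, 1.2 kcal/mol, is outside the margin; if the 4.0 kcal/mol is left out, the gap comes to 5.2 kcal/mol.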